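`C[C:7](=[O:6])/[CH:1]=[CH:2]/Cl.C[CH:9]=[CH2:8]`

What sits on the reacting atoms before anyone argues about them? A chlorine sits on C2, and C2 is double-bonded to C1. C1 is joined to C7, which carries a methyl group and the carbonyl oxygen O6. On the other partner a methyl group sits on C9, while C8 is the methylene end of the double bond. The step as drawn is `C[C:7](=[O:6])/[CH:1]=[CH:2]/Cl.C[CH:9]=[CH2:8]>>C[C:7]1=[CH:1][C@@H:2](Cl)[CH2:8][C@H:9](C)[O:6]1`. The step drawn here, read from left to right, is a hetero-Diels-Alder reaction of a heterodiene with an alkene.

What must change to get from left to right? C2-C8 forms and O6-C9 forms, so a ring of six atoms closes through C7 and C1. C1-C7 rises to a double bond. C2-C1 drops to a single bond, C7-O6 drops to a single bond and C8-C9 drops to a single bond.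

From the structures alone, what should one believe? The forecaster reasoned that C8 would reach for the electrophilic C2, and it reasoned that the developing positive charge would then sit on C9 beside the methyl group. It expected C2-C8 to change before O6-C9 along the path. Both bonds should form in one event, on a path of a single stage with no intermediate. The forecaster argued that neither partner was strongly activated, and it inferred its barrier from that. The forecaster reasoned that two sigma bonds gained for two pi bonds would release energy, and it concluded that the transition state should be central.

Now the computed path. Unless the sentence names something else, read every energy as electronic energy at B3LYP-D3(BJ)/def2-SVP in the gas phase and every barrier as measured from the complex of the two partners. Bond orders are Wiberg bond orders in the IAO basis.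

How far apart are C2 and C8 at the point to check on the climb, and O6 and C9? At 26% of the stretch of the path in which the bonds change, the electronic energy at B3LYP-D3(BJ)/def2-SVP in the gas phase is 16.7 kcal/mol above the complex of the two partners, with C2-C8 at 2.31 Å (bond order 0.19), O6-C9 at 2.31 Å (0.11).

And the saddle itself: where on that stretch does it lie? The transition state is reached at 47% of the stretch of the path in which the bonds change. The blind forecast that the transition state would be central does not hold: judged by how far the bond changes have come at the transition state, 39% on average (under 40% early, over 60% late), the transition state is early; the per cent of the stretch says where it lies on the way, which is another measure.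

How high is that saddle? The calculation returns a 26.5 kcal/mol barrier in electronic energy above the complex of the two partners at ωB97M-V/def2-TZVP//B3LYP-D3(BJ)/def2-SVP in the gas phase. Beside it stands a 21.6 kcal/mol barrier in electronic energy above the complex of the two partners at B3LYP-D3(BJ)/def2-SVP in the gas phase. The blind forecast of 25.0 kcal/mol for the barrier in electronic energy above the complex of the two partners at B3LYP-D3(BJ)/def2-SVP in the gas phase proved 3.4 kcal/mol too high.

On the sequence of C2-C8 and O6-C9, the blind forecast that C2-C8 would change before O6-C9 along the path has the numbers leaning in its favour: they put C2-C8 ahead, though not by enough on every measure for a firm call.

What do C2-C8 and O6-C9 look like at the next point? At 51% of the stretch of the path in which the bonds change, the electronic energy at B3LYP-D3(BJ)/def2-SVP in the gas phase is 21.3 kcal/mol above the complex of the two partners, with C2-C8 at 1.99 Å (bond order 0.55), O6-C9 at 2.10 Å (0.34).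

There, the path goes on beyond the point at 51% of that stretch: the energy there is still 49.3 kcal/mol above the minimum at the product end of the path. The calculation reports a reaction energy of -28.0 kcal/mol in electronic energy between the minima at the two ends of the path at B3LYP-D3(BJ)/def2-SVP in the gas phase. The blind forecast that the path would run in one stage holds: the path has a single stage.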